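The question: what does the calculation show along the path of the step `COC(=O)[C@]1(OC(C)=O)C[C@:1]2(C)[N:8]=[CH:7][C@H:4]1[N:5]=[N:9]2>>COC(=O)[C@]1(OC(C)=O)C[C:1](C)=[N:8][CH:7]=[CH:4]1.[N:5]#[N:9]`, from the bonds that change to the height of its barrier?

Two bonds have to be broken, C1-N9 and N5-C4, and no bond between separate atoms has to be made. C1 and C4 are the bridgeheads of the bicycle, joined by three bridges of two atoms each: N9 and N5 in the first, N8 and C7 in the second, and in the third the methylene carbon and the quaternary carbon that holds the methyl ester group and the acetoxy group. C1 also carries a methyl group, and C4 and C7 each carry one hydrogen. With C1-N9 and N5-C4 broken, N9 and N5 leave as `[N:5]#[N:9]`, and N9-N5 rises to a triple bond. In the part that stays, C1-N8 rises to a double bond, C7-N8 drops to a single bond and C4-C7 rises to a double bond. The ring of `COC(=O)[C@]1(OC(C)=O)C[C:1](C)=[N:8][CH:7]=[CH:4]1` has six atoms, one of them nitrogen. The methyl ester group and the acetoxy group stay on their carbon in the drawing.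

The step drawn here, read from left to right, is a retro-Diels-Alder loss of dinitrogen from the bicyclic adduct of an azine and an alkene.

Three matters are open, and each is taken in turn: the height of the barrier, the place of the transition state, and the relation between C1-N9 and N5-C4. For the energies, what follows is electronic energy at B3LYP-D3(BJ)/def2-SVP in the gas phase wherever nothing else is named, with each barrier counted from the minimum at the reactant end of the path. For the bonds, charges are IAO charges and bond orders are Wiberg bond orders in the IAO basis.

How high is the barrier? The calculation finds a barrier in electronic energy above the minimum at the reactant end of the path at B3LYP-D3(BJ)/def2-SVP in the gas phase that comes to 6.9 kcal/mol. Beside it stands a barrier in electronic energy above the minimum at the reactant end of the path at ωB97M-V/def2-TZVP//B3LYP-D3(BJ)/def2-SVP in the gas phase that comes to 10.4 kcal/mol.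

Where does the transition state lie? The transition state comes at 26% of the stretch of the path in which the bonds change. As for its character, judged by how far the bond changes have come at the transition state, 38% on average (under 40% early, over 60% late), the transition state is early; the per cent of the stretch says where it lies on the way, which is another measure.

Do C1-N9 and N5-C4 change together or one after the other? Along the path N5-C4 and C1-N9 change together. Along the path the bonds change in one stage.

And how do the two compare at the transition state? N5-C4 and C1-N9 are about equally far along at the transition state.

Where along the stretch does each of them reach its midpoint? C1-N9 is half changed at 34% of the stretch of the path in which the bonds change, and N5-C4 is half changed at 32% of that stretch.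

Now look at C1, N9, N5 and C4 along the path: at 50% of the stretch of the path in which the bonds change the electronic energy at B3LYP-D3(BJ)/def2-SVP in the gas phase is 1.1 kcal/mol below the minimum at the reactant end of the path, with C1-N9 at 2.05 Å (bond order 0.25), N5-C4 at 2.10 Å (0.25). Then, on the same two bonds, at 97% of that stretch the energy is -20.4 kcal/mol, with C1-N9 at 2.50 Å (bond order 0.05), N5-C4 at 2.52 Å (0.05).

The point at 97% of that stretch is not the path's end: its energy stands 16.5 kcal/mol above the minimum at the product end of the path. The step has a -36.9 kcal/mol reaction energy in electronic energy between the minima at the two ends of the path at B3LYP-D3(BJ)/def2-SVP in the gas phase.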